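How do I read this step from its structures, and what barrier should I allow for a next step of its kind?

Let us begin with the groups on the reacting atoms, in the reaction as drawn: `CC/[N:5]=[CH:4]/[CH:7]=[CH:3]\[O:9][C:8](C)=O>>CC[N:5](/[CH:4]=[CH:7]\[CH:3]=[O:9])[C:8](C)=O`. N5 carries an ethyl group and stands in a double bond to C4, which bears one hydrogen. C8 is the carbonyl carbon of an acetyl group, with a methyl group on it, and its single bond runs to O9, which sits on C3.

As drawn, from left to right, this step is a 1,5-shift of an acyl group from oxygen to nitrogen.

The reactant is an imine at one end and an enol acetate at the other, and the chain of C4, C7 and C3 links N5 to O9. At the acetyl carbon, N5-C8 forms and O9-C8 breaks. Along the chain, C4-C7 rises to a double bond, C3-O9 rises to a double bond, N5-C4 drops to a single bond and C7-C3 drops to a single bond. What is new in the product is an amide nitrogen: N5 now bears the ethyl group, the acetyl group and C4, and C3 is an aldehyde carbon.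

Both barriers are electronic energies in the gas phase, counted from the reactant at its lowest located minimum, on geometries from B3LYP-D3(BJ)/def2-SVP. From B3LYP/def2-SVP to B3LYP-D3(BJ)/def2-SVP this step's barrier goes from 16.4 kcal/mol to 12.0 kcal/mol: by -4.4 kcal/mol. Its class, 146 steps computed alike, has a median of -3.3 kcal/mol for that change, with eight of ten from -4.8 kcal/mol to -0.8 kcal/mol: this step lies inside that span. To estimate the barrier at B3LYP-D3(BJ)/def2-SVP of a next step computed alike, take its barrier at B3LYP/def2-SVP, add the median of the class and keep 2.5 kcal/mol as allowance; eight of ten or more of the counted steps lay inside. Taken as it is, this step's barrier at B3LYP/def2-SVP misses the one at B3LYP-D3(BJ)/def2-SVP by 4.4 kcal/mol; with the median added it reads 13.1 kcal/mol and misses by 1.1 kcal/mol: within the allowance. This step is one of the 146 steps counted.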